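The forecaster thought of the sulfur lone pair and the alkyne before anything else, and it judged the alkyne a good partner for a soft sulfur atom. The step, as drawn, is `CC[S:3][O:8][CH2:4][C:1]#[C:6]c1ccccc1>>CC[S@@:3](=[O:8])[C:6](c1ccccc1)=[C:1]=[CH2:4]`. The step drawn here, read from left to right, is a [2,3]-sigmatropic rearrangement of a propargylic sulfenate to an allenyl sulfoxide.

Reading the left side along the chain, an ethyl group sits on S3, S3 is joined to O8, O8 to the methylene carbon C4, and C4 to the alkyne carbon C1. The alkyne runs from C1 to C6, and C6 carries the phenyl ring. On the right side, S3 keeps its ethyl group and O8 and is joined to C6 as well. C6 keeps the phenyl ring, and C6, C1 and C4 make up the allene with its methylene end. Two bonds change outright: C6-S3 forms and C4-O8 breaks. Along with them, O8-S3 rises to a double bond, C1-C4 rises to a double bond, and the triple bond C6-C1 drops to a double bond. The reacting atoms S3, O8, C4, C1 and C6 form a ring of five atoms at the transition state.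

The forecaster reasoned that the phenyl ring on C6 should help by spreading the negative character that sulfur would bring to C6 and C1. It argued, mistakenly, that the straight alkyne would hold C6 conveniently near sulfur, when in fact a straight alkyne holds C6 away from sulfur and must bend for the two to bond. The forecaster assumed that no penalty would be paid for bending an alkene, but this reasoning was mistaken too: the unit that bends here is the alkyne, and bending it does cost energy. From these points it inferred a figure for the barrier. The forecaster reasoned that a weak carbon-oxygen bond would be traded for a strongly polarized sulfur-oxygen double bond and a carbon-sulfur single bond. It concluded that the transition state should be early. The bond C4-O8 should be only modestly stretched at that point, and the new bond C6-S3 should still be long. It guessed a figure for each of these two lengths as well.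

Now to the computed structures, and to the new bond at sulfur. That bond ends up with C6-S3 measuring 1.86 Å at the product end of the path, and on the way there the optimised saddle point has C6-S3 measuring 2.31 Å at the transition state. The forecast of 2.45 Å for C6-S3 came out 0.14 Å too long, which counts as a hit.

The bond being broken comes next. It starts out with C4-O8 measuring 1.43 Å at the reactant end of the path, and the saddle point has C4-O8 measuring 1.86 Å at the transition state. On this distance, the forecast of 1.95 Å for C4-O8 came out 0.09 Å too long, which counts as a hit.

Lengths are one way to judge a saddle point, and bond orders are another. Charges are IAO charges and bond orders are Wiberg bond orders in the IAO basis, at B3LYP-D3(BJ)/def2-SVP. The two bonds at the centre of the change stand at a C6-S3 bond order of 0.39 at the transition state and a C4-O8 bond order of 0.50. In terms of progress, C6-S3 has made 50% of its change in bond order, and C4-O8 has made 48% of its change in bond order. The blind forecast that the transition state would be early does not hold: the transition state is central. At the transition state, C6-S3 and C4-O8 are about equally far along, with a synchronicity of 0.99 at the transition state.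

Around the ring, the saddle point also has a C1-C4 bond order of 1.40 at the transition state, an O8-S3 bond order of 1.12 and a C6-C1 bond order of 2.24. Sulfur carries a charge of 0.31 e on S3 at the reactant end of the path, set beside a charge of 0.65 e on S3 at the transition state. Its oxygen partner carries a charge of -0.50 e on O8 at the reactant end of the path, set beside a charge of -0.64 e on O8 at the transition state. As for the shape of the route, the path runs in one stage.

That leaves the energies, which a chemist planning this step wants to see. Unless something else is named, an energy here is a free energy (low modes after Grimme, 1 atm) at ωB97M-V/def2-TZVP on geometries from B3LYP-D3(BJ)/def2-SVP in the gas phase, and a barrier is counted from the minimum at the reactant end of the path. Over the whole step, the calculation has a -2.7 kcal/mol reaction energy in free energy (low modes after Grimme, 1 atm) between the minima at the two ends of the path at ωB97M-V/def2-TZVP//B3LYP-D3(BJ)/def2-SVP in the gas phase. For the climb itself, the computed profile has a barrier in free energy (low modes after Grimme, 1 atm) above the minimum at the reactant end of the path at ωB97M-V/def2-TZVP//B3LYP-D3(BJ)/def2-SVP in the gas phase that comes to 22.3 kcal/mol. The blind forecast of 19.0 kcal/mol for the barrier in free energy (low modes after Grimme, 1 atm) above the minimum at the reactant end of the path at ωB97M-V/def2-TZVP//B3LYP-D3(BJ)/def2-SVP in the gas phase came out 3.3 kcal/mol too low.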